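The question is how far the computed barrier of the step `C/[CH:7]=[CH:1]/[CH:9]=[CH:3]/Cl.Fc1ccc(C[CH:5]=[O:4])cc1>>C[C@@H:7]1[CH:1]=[CH:9][C@H:3](Cl)[C@@H:5](Cc2ccc(F)cc2)[O:4]1` differs from one level of theory to another.

Two bonds have to be made: C3-C5 and C7-O4. C1-C7 drops to a single bond, C3-C9 drops to a single bond, and C5-O4 drops to a single bond. C9-C1 rises to a double bond. The chlorine stays on C3 and the methyl group on C7, and the product has a six-membered ring that runs through C7, C1, C9, C3, C5 and O4. The step drawn here, read from left to right, is a hetero-Diels-Alder reaction of a diene with a heterodienophile. At the saddle point the reacting atoms form a ring of six atoms, and the shape is exo.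

The geometries were found at B3LYP-D3(BJ)/def2-SVP: the saddle point and the minima on both sides were optimised there, and every other level is a single point on those geometries. What does each single point do to the barrier of this step, and what barrier and reaction energy belong to each level?

For the energies, unless something else is named, barriers are counted from the separated molecules and given in electronic energy, in the gas phase, at B3LYP-D3(BJ)/def2-SVP.

One level changes the basis set alone: in electronic energy in the gas phase, the change from B3LYP-D3(BJ)/def2-SVP to B3LYP-D3(BJ)/6-31G(d)//B3LYP-D3(BJ)/def2-SVP moves the barrier, counted from the separated molecules, by 0.4 kcal/mol: the two values count as about the same. Another keeps that basis set and changes the functional: in electronic energy in the gas phase, the change from B3LYP-D3(BJ)/def2-SVP to M06-2X/6-31G(d)//B3LYP-D3(BJ)/def2-SVP raises the barrier, counted from the separated molecules, by 3.4 kcal/mol. Next comes a level that returns to the basis set of the optimisation with a further functional: in electronic energy in the gas phase, the change from B3LYP-D3(BJ)/def2-SVP to ωB97X-D/def2-SVP//B3LYP-D3(BJ)/def2-SVP raises the barrier, counted from the separated molecules, by 4.0 kcal/mol. The remaining level changes both functional and basis set: in electronic energy in the gas phase, the change from B3LYP-D3(BJ)/def2-SVP to ωB97M-V/def2-TZVP//B3LYP-D3(BJ)/def2-SVP raises the barrier, counted from the separated molecules, by 6.6 kcal/mol.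

How high is the barrier itself at each level? The calculation assigns the step a barrier that comes to 13.8 kcal/mol above the separated molecules, in electronic energy at B3LYP-D3(BJ)/def2-SVP in the gas phase. With the basis set changed, the step has a barrier that comes to 14.2 kcal/mol above the separated molecules, in electronic energy at B3LYP-D3(BJ)/6-31G(d)//B3LYP-D3(BJ)/def2-SVP in the gas phase. The next functional brings a barrier that comes to 17.2 kcal/mol above the separated molecules, in electronic energy at M06-2X/6-31G(d)//B3LYP-D3(BJ)/def2-SVP in the gas phase. Back on the basis set of the optimisation, the computed step has a barrier that comes to 17.8 kcal/mol above the separated molecules, in electronic energy at ωB97X-D/def2-SVP//B3LYP-D3(BJ)/def2-SVP in the gas phase. The series closes with a barrier that comes to 20.4 kcal/mol above the separated molecules, in electronic energy at ωB97M-V/def2-TZVP//B3LYP-D3(BJ)/def2-SVP in the gas phase.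

Now the reaction energies, in the same order of levels. The product side of the step comes with a -29.8 kcal/mol reaction energy between the separate, relaxed molecules of the two sides, in electronic energy at B3LYP-D3(BJ)/def2-SVP in the gas phase. Then stands a -29.1 kcal/mol reaction energy between the separate, relaxed molecules of the two sides, in electronic energy at B3LYP-D3(BJ)/6-31G(d)//B3LYP-D3(BJ)/def2-SVP in the gas phase. The next entry is a -35.6 kcal/mol reaction energy between the separate, relaxed molecules of the two sides, in electronic energy at M06-2X/6-31G(d)//B3LYP-D3(BJ)/def2-SVP in the gas phase. After it the calculation has a -34.7 kcal/mol reaction energy between the separate, relaxed molecules of the two sides, in electronic energy at ωB97X-D/def2-SVP//B3LYP-D3(BJ)/def2-SVP in the gas phase. The series of reaction energies closes with a -30.3 kcal/mol reaction energy between the separate, relaxed molecules of the two sides, in electronic energy at ωB97M-V/def2-TZVP//B3LYP-D3(BJ)/def2-SVP in the gas phase.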